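The first thought goes to the reaction as drawn, `CC[CH:4]([NH2:7])[NH:6][CH:2](C)[CH3:3]>>[H]/[N:7]=[CH:4]\CC.[H]/[N:6]=[CH:2]\C.[CH4:3]`. One molecule on the left gives three on the right. C4 carries an ethyl group and two nitrogens: N7, with its two hydrogens, and N6, which links C4 to C2. C2 is the central carbon of an isopropyl group, and C3 is one of its two methyl carbons. H7 is one of the hydrogens on N7. Reading the two sides against each other, C3-H7 forms, while N7-H7, C4-N6 and C2-C3 break. C4-N7 and C2-N6 each rise to a double bond. C3 leaves as methane. The atoms H7, N7, C4, N6, C2 and C3 make up the ring of six atoms at the transition state.

The forecaster thought of a concerted fragmentation, with H7 travelling from N7 to C3 as C3 detaches from C2. It pictured a cyclic group transfer that would release methane. The forecaster argued that the step would be costly because it would break a strong, nonpolar carbon-carbon single bond to a methyl group. It reasoned that the hydrogen would land on a carbon with no activating group. It judged that a methyl carbon would be a poor hydrogen acceptor. A barrier above typical pericyclic values was therefore to be expected. The forecaster expected the products to lie uphill of the reactant. It concluded that the transition state should be late. The C2-C3 bond should be largely broken at that point. The C3-H7 bond should already be short. The forecaster concluded with one barrier and two distances, for C2-C3 and for C3-H7.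

What does the calculation make of the energy of this step? What follows is electronic energy at ωB97M-V/def2-TZVP on geometries from B3LYP-D3(BJ)/def2-SVP in the gas phase wherever nothing else is named, with each barrier counted from the minimum at the reactant end of the path. For the whole step the calculation has a 25.0 kcal/mol reaction energy in electronic energy between the minima at the two ends of the path at ωB97M-V/def2-TZVP//B3LYP-D3(BJ)/def2-SVP in the gas phase. The climb to the saddle point comes next: with the saddle point and the minima on both sides kept as optimised at B3LYP-D3(BJ)/def2-SVP, the barrier in electronic energy above the minimum at the reactant end of the path in the gas phase comes to 77.5 kcal/mol at B3LYP-D3(BJ)/def2-SVP, 83.5 kcal/mol at M06-2X/def2-TZVP and 83.8 kcal/mol at ωB97M-V/def2-TZVP. The blind forecast of 78.0 kcal/mol for the barrier in electronic energy above the minimum at the reactant end of the path at ωB97M-V/def2-TZVP//B3LYP-D3(BJ)/def2-SVP in the gas phase lies 5.8 kcal/mol under the calculated value.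

How far has the hydrogen moved in the optimised structure? The bond that it leaves starts with an N7-H7 distance of 1.02 Å at the reactant end of the path and reaches an N7-H7 distance of 1.33 Å at the transition state. The bond to the receiving carbon is traced backward: the computed path has a C3-H7 distance of 1.10 Å at the product end of the path and a C3-H7 distance of 1.39 Å at the transition state. The forecast of 1.45 Å for C3-H7 is 0.06 Å longer than the calculated value and counts as a hit. How wide has the carbon-carbon bond opened? It starts with a C2-C3 distance of 1.54 Å at the reactant end of the path and stands at a C2-C3 distance of 2.49 Å at the transition state. The forecast of 2.25 Å for C2-C3 is 0.24 Å shorter than the calculated value. The third breaking bond goes from a C4-N6 distance of 1.46 Å at the reactant end of the path to a C4-N6 distance of 1.67 Å at the transition state.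

Electrons and bond orders give the second view of the same structure. Charges are IAO charges and bond orders are Wiberg bond orders in the IAO basis, at B3LYP-D3(BJ)/def2-SVP. The methyl carbon is followed from C3 with a charge of -0.39 e at the reactant end of the path to C3 with a charge of -0.64 e at the transition state. The migrating hydrogen goes from H7 with a charge of 0.23 e at the reactant end of the path to H7 with a charge of 0.20 e at the transition state. The nitrogen inside the ring goes from N6 with a charge of -0.42 e at the reactant end of the path to N6 with a charge of -0.29 e at the transition state.

The bonds at the hydrogen show C3-H7 with a bond order of 0.48 and N7-H7 with a bond order of 0.44. Among the breaking bonds, the bond order of N7-H7 at the transition state, 0.44, is smaller than that of C4-N6, 0.68, and the bond order of C4-N6 at the transition state, 0.68, is larger than that of C2-C3, 0.23. The ring also holds C4-N7 with a bond order of 1.28 at the transition state and C2-N6 with a bond order of 1.58.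

How far has each bond come? C3-H7 has made 50% of its change in bond order, and N7-H7 has made 54% of its change in bond order. Along the path N7-H7 and C3-H7 change together, and at the transition state, N7-H7 and C3-H7 are about equally far along. C4-N6 has made 32% of its change in bond order at the transition state, while C2-C3 has made 77% of its change in bond order. At the transition state, C2-C3 is further along than C4-N6. The four forming and breaking bonds have made 53% of their change in bond order on average at the transition state. Along the path the bonds change in one stage. The blind forecast that the transition state would be late does not hold: the saddle point is central.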